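Look at the two lactones on the board, `CC[C@:8]1(c2ccco2)[CH2:2][C:7](=O)[O:1]1` and `CC[C@@:8]1(c2cc(F)cc(F)c2)[CH2:2][C:7](=O)[O:1]1`. Each has a four-membered ring made of C8, C2, C7 and O1, and C7 is the carbonyl carbon. C8 carries the ring oxygen O1, the ring methylene C2, an ethyl group and one further group. That further group is the only thing that differs: a 2-furyl ring in one member, a 3,5-difluorophenyl ring in the other. What has to happen to the ring? C2-C8 breaks, O1-C7 breaks, C8-O1 rises to a double bond and C2-C7 rises to a double bond, leaving a ketone and ketene. Written out for the 2-furyl member, the step is `CC[C@:8]1(c2ccco2)[CH2:2][C:7](=O)[O:1]1>>CC[C:8](c1ccco1)=[O:1].O=[C:7]=[CH2:2]`. You can see that the change sits directly on an atom that loses a bond.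

What did a forecaster make of this, seeing only the structures? The forecaster reasoned that positive charge would gather on C8 at the transition state. It argued that the barrier would depend largely on how well the group on C8 could support that charge. The forecaster thought the 2-furyl ring would stabilize such a charge effectively, and it thought the two fluorines would act by withdrawal and make that charge costlier. The forecaster expected the 2-furyl member to have the lower barrier, and it guessed a definite size for the gap.

Barriers are counted from the reactant at its lowest located minimum; unless something else is named they are given in electronic energy, in the gas phase, at ωB97M-V/def2-TZVP//B3LYP-D3(BJ)/def2-SVP. On the ordering of the two members, the blind forecast that the 2-furyl member would have the lower barrier holds: the barrier in electronic energy above the reactant at its lowest located minimum at ωB97M-V/def2-TZVP//B3LYP-D3(BJ)/def2-SVP in the gas phase for the 2-furyl member, 53.0 kcal/mol, is lower than that for the 3,5-difluorophenyl member, 55.7 kcal/mol. The blind forecast of 4.0 kcal/mol for the gap by which the 2-furyl member would lie below the other, both barriers taken in electronic energy above the reactant at its lowest located minimum at ωB97M-V/def2-TZVP//B3LYP-D3(BJ)/def2-SVP in the gas phase, came out 1.3 kcal/mol too large, which counts as a hit. In the calculation, the barrier in electronic energy above the reactant at its lowest located minimum at ωB97M-V/def2-TZVP//B3LYP-D3(BJ)/def2-SVP in the gas phase of the 2-furyl member lies 2.7 kcal/mol below that of the 3,5-difluorophenyl member.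

Now open up each transition state, and keep one convention in mind: bond orders are Wiberg bond orders in the IAO basis and charges are IAO charges, at B3LYP-D3(BJ)/def2-SVP. Which bond do you ask about to begin with? The changed group stands on C8, and C2-C8 is the bond lost at that carbon. Across the pair, the two members are about the same in the share of its change in bond order that C2-C8 has made, the charge on C2, the charge on O1 and the charge on C7, all at the transition state. Now take the other bond that breaks, O1-C7. Here the calculation finds that the share of its change in bond order that O1-C7 has made at the transition state of the 3,5-difluorophenyl member, 44%, is larger than that at the transition state of the 2-furyl member, 35%. And how do the two bonds stand within each member? C2-C8 is further along than O1-C7 at the transition state of the 2-furyl member, and at the transition state of the 3,5-difluorophenyl member, C2-C8 is further along than O1-C7. What about the position along the path? The transition state is central in both members.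

Go back to the atom that bears the group. The charge on C8 at the transition state of the 3,5-difluorophenyl member, 0.35 e, is more positive than that at the transition state of the 2-furyl member, 0.32 e.

Where does the step end, once ketene has left the ketone? The reaction energy in electronic energy between the separate, relaxed molecules of the two sides at ωB97M-V/def2-TZVP//B3LYP-D3(BJ)/def2-SVP in the gas phase for the 3,5-difluorophenyl member, 27.8 kcal/mol, is higher than that for the 2-furyl member, 26.4 kcal/mol.

One last pair of numbers for you to set beside the barriers you have already seen: the barrier in electronic energy above the reactant at its lowest located minimum at B3LYP-D3(BJ)/def2-SVP in the gas phase for the 3,5-difluorophenyl member, 49.1 kcal/mol, is higher than that for the 2-furyl member, 44.5 kcal/mol.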